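Which bonds change in the step `O=[N+]([O-])c1cccc([C:6]#[CH:5])c1.C[S:7][OH:1]>>C[S@@:7]([C:6](c1cccc([N+](=O)[O-])c1)=[CH2:5])=[O:1]`, and how high is its barrier? C5-H1 and C6-S7 have to be made, and O1-H1 has to be broken. As drawn, from left to right, this step is a syn addition of a sulfenic acid to an alkyne over five centres, giving the vinyl sulfoxide. The alkyne is a terminal one: C5 bears a hydrogen of its own, and C6 bears a benzene ring that carries a nitro group meta to C6. In the sulfenic acid, S7 bears a methyl group and O1, and O1 bears H1. The two new bonds go to the two ends of the same alkyne: H1 ends up on C5, and S7 on C6. C5-C6 is drawn as a triple bond in the alkyne. In the vinyl sulfoxide, C5 is a methylene end, joined by a double bond to C6; C6 bears the ring and S7; S7 bears the methyl group and C6, and is joined to O1 by a double bond where the acid has a single one.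

Both barriers start from the separated molecules; B3LYP-D3(BJ)/def2-SVP, gas phase, is the level of geometries, harmonic frequencies and energies alike; in this class two molecules meet at the saddle point. A barrier with zero-point energy is the electronic barrier plus the change in the energy that vibrations retain at absolute zero. The electronic barrier of this step, 6.2 kcal/mol, becomes 4.5 kcal/mol with zero-point energy: the correction amounts to -1.7 kcal/mol. The class is counted over 338 steps: their median correction is -1.3 kcal/mol, and four in five of them fall between -1.6 kcal/mol and -0.7 kcal/mol; the step told here lies under that range. The class's lesson for a further step: electronic barrier less 1.3 kcal/mol for the barrier with zero-point energy; a margin of 0.6 kcal/mol covered at least four in five counted steps. Applied here the rule yields 4.9 kcal/mol, the calculation 4.5 kcal/mol; that leaves 0.4 kcal/mol, which is inside the margin; the margin is the greater distance from the median to an end of the range, so a step past the end nearer the median may still fall inside it.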